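What could the forecaster see? It saw the same drawing that you see now: `c1(C)[cH:9][cH:8][c:3](OC)c2c1sc(n2)C(=O)NC1COC1.F[C:7](F)F>>[C@@H:8]1([C:7](F)(F)F)[C:3](OC)=c2nc(C(=O)NC3COC3)sc2=C([CH:9]1)C`. It had the structures and the bonds that change, and it had no number of the calculation.

What happens here is an addition of a small carbon radical to a ring carbon of a six-membered aromatic ring.

Read the drawing with me. C7 is the carbon of the trifluoromethyl radical, and C8 is a ring carbon bearing hydrogen, so C8-C7 is the new bond. C8 lies between C9 and C3, and C3 carries the methoxy group. In the product, C8-C9 and C3-C8 are drawn as single bonds, and C8 bears the trifluoromethyl group.

What would you make of that with no computer at hand? The forecaster judged the trifluoromethyl radical to be electrophilic and highly reactive. The forecaster thought that the oxygen lone pair could stabilise the adduct and could donate toward the radical in a polar transition state. It expected the methyl group to add a small further donation, and it expected the remote carboxamide to offset this only slightly. The forecaster reasoned that the strong new carbon-carbon bond should make the electronic cost slight on such an activated ring. The forecaster concluded that the free energy barrier would then be dominated by the entropy lost when two separate species combine into one.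

And the new bond? The forecaster reasoned that a strongly exothermic step of this kind should have an early transition state, so C8-C7 should remain long, well beyond a normal single bond.

Now open the calculation. How high is the climb? Gas-phase free energy (Grimme's treatment of low modes, 298 K, 1 atm) is meant, counted from the isolated molecules. Behind both energies and geometries stands OrbMol v2, which is a neural network potential. The climb comes out as a barrier that comes to 14.4 kcal/mol; the blind guess of 11.0 kcal/mol for the barrier proved 3.4 kcal/mol too low. The path began from a single starting conformer.

Set the two sides against each other and you have a reaction energy of -7.9 kcal/mol between the separate, relaxed molecules of the two sides.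

What about the ring? You are looking at three pictures: reactant, transition state and product. The reactant has C3-C8 of length 1.38 Å at the start of the path and C8-C9 measuring 1.41 Å in the path's first minimum. The transition state has a C3-C8 distance of 1.41 Å at the transition state and C8-C9 measuring 1.43 Å in the transition structure. The product has C3-C8 at 1.50 Å in the path's last minimum and C8-C9 measuring 1.51 Å at the end of the path.

Last comes the new bond itself. The product shows a C8-C7 distance of 1.54 Å at the path's product end. The saddle point shows a C8-C7 separation of 2.19 Å in the transition structure; the forecast of 2.32 Å for C8-C7 turned out 0.13 Å too long. The potential aims to copy ωB97M-V in def2-TZVPD. One shift fitted to DFT on similar steps raised the energy of the separated reactants by four tenths of a kcal/mol.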